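Which bonds have to be made and broken in `[CH:8]#[N+:5][NH-:9].C/[CH:7]=[N:4]/c1ccc(Cl)cc1>>C[C@@H:7]1[NH:9][N:5]=[CH:8][N:4]1c1ccc(Cl)cc1`? As drawn, from left to right, this step is a 1,3-dipolar cycloaddition of a nitrile imine to an imine. You have two bonds to make, C8-N4 and N9-C7, and both stand in the product `C[C@@H]1NN=CN1c1ccc(Cl)cc1`.

What does each molecule bring? The molecule `[CH:8]#[N+:5][NH-:9]` is a chain of three heavy atoms. C8 carries one hydrogen and is triple-bonded to N5, and N9, at the other end, carries one hydrogen as well. The drawing puts a formal positive charge on N5 and a formal negative charge on N9. The partner, `C/[CH:7]=[N:4]/c1ccc(Cl)cc1`, has a double bond between C7 and N4. A methyl group and a hydrogen sit on C7, and a para-chlorophenyl group sits on N4.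

And what is broken? No pair of atoms comes apart outright in the drawing. N4-C7 drops to a single bond, and C8-N5, triple on the left, is drawn double on the right.

What do you have on the right? You have one neutral molecule with a ring of five atoms: C7, N9, N5, C8 and N4, three nitrogens and two carbons. The formal charges of the chain are gone. C7 is now a stereocentre, and the drawing gives it one configuration.

Everything here is at B3LYP-D3(BJ)/def2-SVP in the gas phase, the geometries and harmonic frequencies too; both reaction energies are differences between the separate, relaxed molecules of the two sides, product side less reactant side; throughout this class two molecules become one. The correction of this step is +6.3 kcal/mol: its reaction energy is -59.3 kcal/mol in electronic energy and -53.0 kcal/mol with zero-point energy. Joining two molecules into one turns part of their free motion into vibrations; each vibration holds zero-point energy even at absolute zero, and the product side carries more of that energy. Class aside, over 22,029 computed steps in which two molecules become one, none larger than 28 non-hydrogen atoms, around a median of +4.5 kcal/mol, four in five of the corrections lie from +3.4 kcal/mol to +5.6 kcal/mol; for a similar step of a class not counted here: add 4.5 kcal/mol to its electronic reaction energy; margin 1.1 kcal/mol. That count is mostly of cycloadditions, though, and a whole class of any kind can lie outside its margin. Within the class, over 49 counted steps, the correction has its median at +5.3 kcal/mol; +4.6 kcal/mol to +6.3 kcal/mol holds four of five; this step lies at the upper end of that range. The reaction energy with zero-point energy of a further step of this class is estimated by its electronic reaction energy plus 5.3 kcal/mol, the margin being 1.0 kcal/mol, that range's farthest reach from its median; the two margins come from how far the corrections scatter; the error of the level itself is in neither. Worked on this step, the rule by the count of molecules gives -54.8 kcal/mol; computed: -53.0 kcal/mol; 1.8 kcal/mol apart, outside the count's margin of 1.1 kcal/mol. By the class's rule the estimate is -59.3 kcal/mol plus 5.3 kcal/mol, or -54.0 kcal/mol: a gap of 1.0 kcal/mol to the computed -53.0 kcal/mol, inside that rule's margin of 1.0 kcal/mol; on this step the class's rule is the closer of the two.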